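Let us put the two starting molecules on the board and leave them there, since everything this morning grows out of them. One is `[CH:9]#[N+:1][NH-:2]`, a chain of three heavy atoms: C9 at one end carrying a hydrogen, N1 in the middle with the formal positive charge, and N2 at the other end with a hydrogen and the formal negative charge. The other is `COc1cccc([C:3]#[C:7]C)c1`, with a triple bond between C3 and C7. C3 carries the aryl ring with its methoxy group, and C7 carries the methyl group.

Both ends of the chain have to find a partner on the alkyne, and we can connect them in two ways. Here is the first way, path 1: `[CH:9]#[N+:1][NH-:2].COc1cccc([C:3]#[C:7]C)c1>>COc1cccc(-[c:3]2[nH:2][n:1][cH:9][c:7]2C)c1`. C9-C7 forms and N2-C3 forms, which leaves the aryl-bearing carbon bonded to the nitrogen that keeps its hydrogen. Here is the second way, path 2: `[CH:9]#[N+:1][NH-:2].COc1cccc([C:3]#[C:7]C)c1>>COc1cccc(-[c:3]2[cH:9][n:1][nH:2][c:7]2C)c1`. C9-C3 forms and N2-C7 forms, and now the methyl-bearing carbon is the one bonded to that nitrogen.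

Each product has a ring of five atoms: C3, C7, C9, N1 and N2. The two drawings share those ring atoms and differ in where the aryl ring and the methyl group stand.

What do we want to know at this fork? How far have the new bonds come at each transition state? Within one path, does one of the two new bonds outrun its partner? How high is each barrier? Can we separate the two paths at all?

We need a yardstick for the bonds: the bond orders are of Wiberg's kind, in the IAO basis, at B3LYP-D3(BJ)/def2-SVP.

Take path 1. At its saddle point the reacting atoms form a ring of five atoms. The optimised structure has C9-C7 at 2.31 Å and N2-C3 at 2.47 Å at the transition state of path 1. How much of the bonding has arrived at those distances? C9-C7 stands at 18% of its change in bond order, and N2-C3 stands at 14% of its change in bond order. Does one of the pair outrun the other? At the transition state of path 1, C9-C7 and N2-C3 are about equally far along.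

Now path 2, with the same questions, and again the reacting atoms form a ring of five atoms. Here the computed geometry has C9-C3 at 2.30 Å and N2-C7 at 2.44 Å at the transition state of path 2. And the bonding at those distances? C9-C3 stands at 18% of its change in bond order, and N2-C7 stands at 15% of its change in bond order. For this pair too we ask whether one has outrun the other, and C9-C3 and N2-C7 are about equally far along at the transition state of path 2.

Where do these two saddle points stand on the way from the starting molecules to the products? In the calculation, the transition state is early in both paths.

Now for the energies, and we fix the convention on the board: energies are given in electronic energy at ωB97M-V/def2-TZVP//B3LYP-D3(BJ)/def2-SVP in the gas phase and a barrier is counted from the separated molecules, unless something else is named.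

How high are the two barriers? The calculation has it that the barrier in electronic energy above the separated molecules at ωB97M-V/def2-TZVP//B3LYP-D3(BJ)/def2-SVP in the gas phase on path 1, 11.1 kcal/mol, and that on path 2, 11.0 kcal/mol, are about the same. Written as a gap between the two, the barrier in electronic energy above the separated molecules at ωB97M-V/def2-TZVP//B3LYP-D3(BJ)/def2-SVP in the gas phase of path 2 and that of path 1 lie 0.1 kcal/mol apart, which counts as about the same.

What do we write under the fork? Path 2 and path 1 lie too close to name a winner.

Let us walk to the product end of both arrows, where the two new rings stand. There, the reaction energy in electronic energy between the separate, relaxed molecules of the two sides at ωB97M-V/def2-TZVP//B3LYP-D3(BJ)/def2-SVP in the gas phase on path 1, -108.3 kcal/mol, and that on path 2, -109.1 kcal/mol, are about the same.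

A further pair of barriers belongs on the board, from the method that produced the geometries: the barrier in electronic energy above the separated molecules at B3LYP-D3(BJ)/def2-SVP in the gas phase on path 1, 8.0 kcal/mol, and that on path 2, 8.5 kcal/mol, are about the same.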